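Notes for later, starting with what's drawn. In `C/[N+:9]([O-:2])=[CH:6]/c1ccccc1F`, C6 carries a hydrogen and an ortho-fluorophenyl group, and it is double-bonded to N9. N9 carries a methyl group and O2, with a formal plus on N9 and a formal minus on O2. In `FC(F)(F)[C:7]#[CH:3]`, the triple bond joins C3, which carries a hydrogen, to C7, which carries the trifluoromethyl group. The new bonds are C6-C3 and O2-C7, so the product is a five-membered ring through N9, O2, C7, C3 and C6. C6-N9 drops to a single bond, and C3-C7 is drawn as a double bond in the product.

As drawn, from left to right, this step is a 1,3-dipolar cycloaddition of a nitrone to an alkyne.

So how high should the climb be, and how much energy should come out? The forecaster reasoned that the trifluoromethyl group would pull density from C7 and should lower the barrier against an unactivated alkyne. The aryl group on C6 was thought to offer conjugative stabilisation in the transition state. The forecaster reasoned that two pi bonds would be traded for two new sigma bonds. It reasoned that an alkyne would release more energy than an alkene because the product would keep a carbon-carbon double bond.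

Time for energies: what follows is electronic energy at ωB97M-V/def2-TZVP on geometries from B3LYP-D3(BJ)/def2-SVP in the gas phase wherever nothing else is named, with each barrier counted from the separated molecules. For this step the calculation arrives at a barrier in electronic energy above the separated molecules at ωB97M-V/def2-TZVP//B3LYP-D3(BJ)/def2-SVP in the gas phase that comes to 10.6 kcal/mol. On the height of the saddle point, the blind forecast of 14.0 kcal/mol for the barrier in electronic energy above the separated molecules at ωB97M-V/def2-TZVP//B3LYP-D3(BJ)/def2-SVP in the gas phase came out 3.4 kcal/mol too high.

Now the far end of the path, the finished ring. Between the two sides lies a -51.3 kcal/mol reaction energy in electronic energy between the separate, relaxed molecules of the two sides at ωB97M-V/def2-TZVP//B3LYP-D3(BJ)/def2-SVP in the gas phase. The blind forecast of -40.0 kcal/mol for the reaction energy in electronic energy between the separate, relaxed molecules of the two sides at ωB97M-V/def2-TZVP//B3LYP-D3(BJ)/def2-SVP in the gas phase came out 11.3 kcal/mol too high.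

Back to the barrier and its zero. The same saddle point also carries a barrier in electronic energy above the complex of the two partners at ωB97M-V/def2-TZVP//B3LYP-D3(BJ)/def2-SVP in the gas phase that comes to 15.5 kcal/mol. Counted from the complex of the two partners the barrier in electronic energy at B3LYP-D3(BJ)/def2-SVP in the gas phase is 7.2 kcal/mol higher than counted from the separated molecules. Keep basis-set superposition in mind: with a double-zeta basis, partners that sit close use each other's basis functions, so the complex and the saddle point both come out a few kcal/mol too low relative to the separated molecules.

Next question: what does the same saddle point come to under other functionals and basis sets? With the saddle point and the minima on both sides kept as optimised at B3LYP-D3(BJ)/def2-SVP, the barrier in electronic energy above the separated molecules in the gas phase comes to 6.8 kcal/mol at B3LYP-D3(BJ)/def2-SVP, 6.4 kcal/mol at B3LYP-D3(BJ)/6-31G(d), 5.2 kcal/mol at PBE0-D3(BJ)/def2-SVP and 10.6 kcal/mol at ωB97M-V/def2-TZVP. Two of these can be set against the level that made the geometries. In electronic energy in the gas phase, the change from B3LYP-D3(BJ)/def2-SVP to B3LYP-D3(BJ)/6-31G(d)//B3LYP-D3(BJ)/def2-SVP moves the barrier, counted from the separated molecules, by 0.4 kcal/mol, which counts as about the same. In electronic energy in the gas phase, the change from B3LYP-D3(BJ)/def2-SVP to PBE0-D3(BJ)/def2-SVP//B3LYP-D3(BJ)/def2-SVP lowers the barrier, counted from the separated molecules, by 1.6 kcal/mol.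

Last come the continuum treatments, two models for each of two solvents. Going from the gas phase to a conductor-like polarizable continuum model of acetonitrile at B3LYP-D3(BJ)/def2-SVP, in electronic energy, raises the barrier, counted from the separated molecules, by 2.2 kcal/mol. The second model of that solvent adds this entry: going from the gas phase to the SMD (solvation model based on density) continuum model of acetonitrile at B3LYP-D3(BJ)/def2-SVP, in electronic energy, raises the barrier, counted from the separated molecules, by 1.5 kcal/mol. Then the other solvent, once per model. Going from the gas phase to a conductor-like polarizable continuum model of toluene at B3LYP-D3(BJ)/def2-SVP, in electronic energy, raises the barrier, counted from the separated molecules, by 1.2 kcal/mol. Going from the gas phase to the SMD (solvation model based on density) continuum model of toluene at B3LYP-D3(BJ)/def2-SVP, in electronic energy, raises the barrier, counted from the separated molecules, by 1.2 kcal/mol.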